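`O=[C:3]1[CH2:9]/[C:2](=C/Cc2ccccc2)[O:5]1`

The question is which bonds change when this lactone comes apart into two ketenes, and what the calculation gives for the barrier of that step. Read off the drawing, C3 carries the carbonyl oxygen, C2 carries an exocyclic double bond to a carbon bearing one hydrogen and a benzyl group, and C9 is a methylene: `O=[C:3]1[CH2:9]/[C:2](=C/Cc2ccccc2)[O:5]1>>O=[C:3]=[CH2:9].C(Cc1ccccc1)=[C:2]=[O:5]`. As drawn, from left to right, this step is a [2+2] cycloreversion of a 4-alkylidene beta-lactone to two ketenes. The reactant is a lactone with a four-membered ring. In that ring, C3 is bonded to C9 and O5, and C2 is bonded to the same two atoms. Two bonds break: C9-C2 and C3-O5. These two share no atom. C9-C3 rises to a double bond, and C9, C3 and the carbonyl oxygen make up the ketene `[CH2:9]=[C:3]=O`, with C9 as its methylene end. O5-C2 rises to a double bond, and the ketene `[O:5]=[C:2]=CCc1ccccc1` has O5 as its oxygen and C2 as its central carbon, joined to the carbon that bears the benzyl group. Every barrier is taken from the reactant at its lowest located minimum; a solvent model enters by single points alone, on the geometries optimised in the gas phase; all barriers rest on electronic energies from B3LYP-D3(BJ)/def2-SVP. This step's barrier is 48.3 kcal/mol in the gas phase and 45.4 kcal/mol in a conductor-like polarizable continuum model of toluene; that makes a shift of -2.9 kcal/mol. With 55 steps of this class counted, the barrier shifts by a median of -2.5 kcal/mol, in eight of ten steps by -3.6 kcal/mol to -1.5 kcal/mol; this step belongs to those counted and lies within that span. When a further step of the class is taken up, the class's rule gives that step's barrier in the conductor-like model of toluene as the one in the gas phase less 2.5 kcal/mol, the margin being 1.1 kcal/mol (so far does the span reach from its median); no error of a continuum model is in that margin, only the spread of the shift. With this step's own numbers the rule reads 48.3 kcal/mol less 2.5 kcal/mol, or 45.8 kcal/mol; the barrier computed in the conductor-like model of toluene is 45.4 kcal/mol, a distance of 0.4 kcal/mol, inside the margin; without the 2.5 kcal/mol of the rule the gap is 2.9 kcal/mol.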